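`O=[C:4]([CH:6]=[N+:7]=[N-:1])[CH2:5]C(F)(F)F`

Start with the bonds. C5-C6 has to form. C5-C4 has to break. C6-N7 has to break as well. One bond is made and two are lost. Two further bonds change order: C4-C6 rises to a double bond, and N7-N1 rises to a triple bond.

Now I draw the reactant, `O=[C:4]([CH:6]=[N+:7]=[N-:1])[CH2:5]C(F)(F)F`. C4 is the carbonyl carbon, and it keeps its oxygen in the product. C6 carries one hydrogen and is joined to C4 and N7. C6, N7 and N1 make up the diazo group. C5 is a methylene carbon, bonded to C4 and to the carbon of the trifluoromethyl group. Good. I fix that in my head. C5 starts on C4 and ends on C6. The two nitrogen atoms leave as `N#N`. What stays behind is `O=[C:4]=[CH:6][CH2:5]C(F)(F)F`, in which C6 carries C5 and stands double-bonded to C4.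

That is the bookkeeping done. Three questions remain. How high is the climb? Where along the path does the transition state lie? And do C6-N7, C5-C4 and C5-C6 change together, or one after the other? I will walk the path from the reactant end and take them as they come.

I need a convention now. What follows is electronic energy at B3LYP-D3(BJ)/def2-SVP in the gas phase wherever nothing else is named, with each barrier counted from the minimum at the reactant end of the path. The bond orders are of Wiberg's kind, in the IAO basis.

I stop at a point on the climb and look at three things: the gap between C5 and C6, and the two bonds that must go. 26% into the stretch of the path in which the bonds change, the electronic energy at B3LYP-D3(BJ)/def2-SVP in the gas phase stands at 44.3 kcal/mol above the minimum at the reactant end of the path; C5-C6 is 2.36 Å long (bond order 0.07), C5-C4 is 1.56 Å long (0.88), C6-N7 is 1.95 Å long (0.48). I note those values and walk on.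

Next I look for the top. The transition state comes at 45% of the stretch of the path in which the bonds change, and judged by how far the bond changes have come, the transition state is central. Now I want its height. The climb comes out as a barrier of 47.7 kcal/mol in electronic energy above the minimum at the reactant end of the path at B3LYP-D3(BJ)/def2-SVP in the gas phase. Beside it I place a barrier of 36.8 kcal/mol in electronic energy above the minimum at the reactant end of the path at ωB97M-V/def2-TZVP//B3LYP-D3(BJ)/def2-SVP in the gas phase.

I go on toward the product end and look at the same three bonds. 51% into the stretch of the path in which the bonds change, the electronic energy at B3LYP-D3(BJ)/def2-SVP in the gas phase stands at 47.2 kcal/mol above the minimum at the reactant end of the path; C5-C6 is 2.11 Å long (bond order 0.28), C5-C4 is 1.66 Å long (0.69), C6-N7 is 2.37 Å long (0.11). I hold both sets of values in mind.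

One question is left, the sequence. How many stages does the path have? The path runs in one stage. Now I set C6-N7 against each of the two bonds at C5. Along the path C5-C6 lags behind C6-N7, and along the path C5-C4 lags behind C6-N7.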